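Start at the reactant end of the path, before any bond has started to change. The labelled structures of the step, reactant on the left and product on the right, are `Clc1ccc([C@H:8]2[CH:7]=[CH:4][O:2]2)cc1>>Clc1ccc(/[CH:8]=[CH:7]\[CH:4]=[O:2])cc1`. The step drawn here, read from left to right, is a four-electron ring opening of a 2H-oxete.

What is the reactant? It is a small unsaturated ring with one oxygen in it. Four atoms make up the ring: O2, C4, C7 and C8. Going round it, O2 is singly bonded to C4, C4 is doubly bonded to C7, C7 is singly bonded to C8, and C8 is singly bonded back to O2. C8 is the one saturated ring atom.

What is the product? The same four atoms stand in an open chain, in the order C8, C7, C4, O2. C8 and C7 are doubly bonded, C7 and C4 singly, and C4 and O2 doubly, which makes C4 the carbon of an aldehyde and O2 its oxygen. O2 and C8, the two ends of the chain, stand unbonded.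

Which bonds change? O2-C8 breaks, and it is the one bond of the step that breaks. O2-C4 rises to a double bond. C7-C8 rises to a double bond. C4-C7 drops to a single bond. No bond forms between atoms that were unbonded in the reactant. All four bonds of the ring are touched: one is lost, and three keep their atoms with a new order.

What does the step bear at the reacting atoms? C8 bears one hydrogen and a chlorophenyl group, attached through a carbon of the benzene ring, with the chlorine para to that carbon. C7 bears one hydrogen, and C4 bears one hydrogen. O2 bears nothing beyond its two ring neighbours. The chlorophenyl group is therefore the one substituent on these four atoms, and it stands on the carbon that O2 leaves.

What becomes of C8 as drawn? In the reactant C8 is a stereocentre, drawn with one defined configuration, its four different neighbours being the hydrogen, the chlorophenyl group, O2 and C7. In the product C8 is a doubly bonded carbon, and that stereocentre is gone. The double bond between C7 and C8 is drawn cis: the chlorophenyl group on C8 and the aldehyde carbon C4 on C7 stand on the same side of it. The benzene ring, that double bond and the aldehyde group form one unbroken run of alternating single and double bonds in the drawn product.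

A bond's progress is the share made of its change in Wiberg bond order from end to end of the path; the energies, electronic, in the gas phase, at B3LYP-D3(BJ)/def2-SVP, count from the minimum at the reactant end of the path. This step's barrier is 23.6 kcal/mol and its reaction energy -31.0 kcal/mol. At the saddle point O2-C8 measures 2.08 Å (bond order 0.43).

The breaking bond has come 57% of its way at the saddle point; the 209 steps of its class computed alike show a median of 48%, eight of ten between 45% and 57%: this step lies at the upper edge of that span. Halved at the median of their reaction energies, -27.6 kcal/mol, these steps show a median of 48% at the saddle points of the more downhill half and of 50% in the other half: in this class the two halves do not part clearly; this step is of the more downhill half. Beside two other classes computed alike, from the most downhill on, each with its median reaction energy and the median of how far the bonds have come at its saddle points: a Curtius rearrangement, 165 steps: -47.7 kcal/mol, 35%; this step's class, 209 steps: -27.6 kcal/mol, 48%; a loss of carbon monoxide from a pyrrole-2,3-dione to an imidoylketene, 49 steps: +39.7 kcal/mol, 75%. With the geometries unchanged, a better level, ωB97M-V/def2-TZVP, gives this step a barrier of 29.3 kcal/mol and a reaction energy of -22.5 kcal/mol. At ωB97M-V/def2-TZVP the median reaction energy for this step's class would be about -24 kcal/mol in place of -27.6 kcal/mol. At ωB97M-V/def2-TZVP the median reaction energy for the Curtius rearrangement would be about -56 kcal/mol in place of -47.7 kcal/mol. At ωB97M-V/def2-TZVP the median reaction energy for the loss of carbon monoxide from a pyrrole-2,3-dione to an imidoylketene would be about +31 kcal/mol in place of +39.7 kcal/mol.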